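`C[C:3]#[N+:8][O-:5].C/[CH:2]=[CH:7]/C=O`

Five atoms make up the ring in which the bonds change: C3, N8 and O5 of `C[C:3]#[N+:8][O-:5]`, and C2 and C7 of `C/[CH:2]=[CH:7]/C=O`. In the first molecule C3 carries a methyl group and is drawn with a triple bond to N8, which bears a formal positive charge; O5, at the end of the chain, bears the formal negative charge. In the second molecule C2 carries a methyl group and C7 carries the aldehyde group, and the two carbons are joined by a double bond. The product `C[C:3]1=[N:8][O:5][C@@H:7](C=O)[C@@H:2]1C` is a ring of five members, so the chain of three atoms has been joined at both of its ends to the two alkene carbons. C3-C2 forms, and O5-C7 forms. C3-N8 drops to a double bond, and C2-C7 drops to a single bond. The aldehyde group and both methyl groups pass into the product as drawn.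

The drawn structures leave three things open. Where on the path does the transition state lie? How high is it? Do the two new bonds close together or one after the other?

Two conventions are needed for following the path. For the bonds, by bond order is meant the Wiberg bond order in the IAO basis. For the energies, what follows is electronic energy at B3LYP-D3(BJ)/def2-SVP in the gas phase wherever nothing else is named, with each barrier counted from the complex of the two partners.

The place to start is the reactant end, with the two gaps across which the ring has to close. In the calculation, 4% into the stretch of the path in which the bonds change, the electronic energy at B3LYP-D3(BJ)/def2-SVP in the gas phase stands at 8.7 kcal/mol above the complex of the two partners; C3-C2 is 2.50 Å long (bond order 0.08), O5-C7 is 2.60 Å long (0.05).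

The next thing to look for is the top of the profile. As located on the computed path, the transition state comes at 31% of the stretch of the path in which the bonds change. Its height comes out as a 14.3 kcal/mol barrier in electronic energy above the complex of the two partners at B3LYP-D3(BJ)/def2-SVP in the gas phase. A single-point energy on the same geometry gives a 17.7 kcal/mol barrier in electronic energy above the complex of the two partners at ωB97M-V/def2-TZVP//B3LYP-D3(BJ)/def2-SVP in the gas phase.

Beyond the top, the same two contacts are the ones to watch, now on the product side, where each can be held against the ordinary single bond that it becomes in the ring. According to the computed path, 75% into the stretch of the path in which the bonds change, the electronic energy at B3LYP-D3(BJ)/def2-SVP in the gas phase stands at 7.7 kcal/mol below the complex of the two partners; C3-C2 is 1.59 Å long (bond order 0.90), O5-C7 is 1.96 Å long (0.61).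

There remains the question of sequence for the carbon-carbon and the carbon-oxygen contact. Followed through the whole stretch, along the path O5-C7 lags behind C3-C2.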